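In `c1(c2C=CC(C)(C)Oc2ccc1C(/C=C/c1c([c:5]cc(C=O)c1)OC[CH:9]=[CH2:3])=O)O>>C(=C\C(=O)c1c(O)c2c(OC(C)(C)C=C2)cc1)/c1c2[c:5](cc(C=O)c1)[CH2:3][CH:9]CO2`, C5 is an aromatic ring carbon that carries no hydrogen and bears the unpaired electron. One neighbour of C5 is a ring carbon with a hydrogen; the other is the ring carbon that holds the ether oxygen. That oxygen is joined to a methylene group, and this group to C9, the inner alkene carbon, whose partner C3 is the terminal methylene carbon. On the aromatic ring, the formyl group stands on the ring carbon two bonds from C5, and the enone chain stands next to the oxygen-bearing carbon. Neither group sits on a reacting atom. One new bond is needed, C3-C5, and C3-C9 becomes single; in the product the unpaired electron lies on C9. The drawing shows a six-membered ring closure by an aryl radical on an allyl group. The alkene bond appears as C3-C9 at 1.32 Å at the path's start. How far apart do C3 and C5 stand at the transition state, and how much has C3-C9 stretched there? The optimised structure has C3-C5 of length 2.32 Å at the saddle point and C3-C9 at 1.35 Å in the transition structure. The two bonds then appear as C3-C5 at 1.51 Å at the path's product end and C3-C9 at 1.48 Å at the path's end. How high is the barrier of this closure, and how much energy separates the two sides of the step? For the energies, values are gas-phase electronic energy, counted from the path's first minimum. The energies and coordinates stem from a neural network potential, OrbMol v2. The calculated closure has a 6.4 kcal/mol barrier. The step comes out with a reaction energy of -37.7 kcal/mol, from start to end of the path. One starting conformer underlies the barrier. The potential approximates ωB97M-V with def2-TZVPD.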